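In `Fc1ccc([N:5]=[N+:3]=[N-:8])cc1.CO[C:6]#[C:7]C>>CO[c:6]1[n:5](-c2ccc(F)cc2)[n:3][n:8][c:7]1C`, the bonds that have to be made are N5-C6 and N8-C7, and no bond is drawn as broken outright. The step drawn here, read from left to right, is a 1,3-dipolar cycloaddition of an azide to an alkyne. The azide `[N-:8]=[N+:3]=[N:5]c1ccc(F)cc1` is a benzene ring with a fluorine atom on one carbon and, para to it, a chain of three nitrogen atoms. N5 is the nitrogen bonded to that ring, N3 the central nitrogen with a formal positive charge, and N8 the terminal nitrogen with a formal negative charge. N5-N3 and N3-N8 are drawn as double bonds. The alkyne `C[C:7]#[C:6]OC` holds the triple bond C6-C7 between two carbons with one substituent each: C6 carries a methoxy group through its oxygen, and C7 carries a methyl group. The two ends of the azide chain, N5 and N8, are the reacting nitrogens, and N3 gains no new bond. The pairing as drawn joins the aryl-bearing nitrogen to the methoxy-bearing carbon and the terminal nitrogen to the methyl-bearing carbon. The product `CO[c:6]1[c:7](C)[n:8][n:3][n:5]1-c1ccc(F)cc1` is a neutral triazole: its new five-membered ring runs through N5, N3, N8, C7 and C6, the formal charges of N3 and N8 are gone, N5 is a ring nitrogen carrying the fluorophenyl group, and C6 and C7 are adjacent ring carbons with their methoxy and methyl groups. On geometries from B3LYP-D3(BJ)/def2-SVP throughout: electronic energies in the gas phase, with barriers from the complex of the two partners. 21.2 kcal/mol at B3LYP-D3(BJ)/def2-SVP, 23.3 kcal/mol at B3LYP-D3(BJ)/def2-TZVP: this step's barrier moves by +2.1 kcal/mol between the two. The class's own record, 93 steps computed alike: a median move of +1.9 kcal/mol, eight of ten from +1.3 kcal/mol to +2.4 kcal/mol: this step lies inside that span. For a next step of this class computed alike, add the class's median to its barrier at B3LYP-D3(BJ)/def2-SVP and allow 0.6 kcal/mol either way for the barrier at B3LYP-D3(BJ)/def2-TZVP: eight of ten or more of the steps counted came within the allowance. With nothing added this step's barriers at B3LYP-D3(BJ)/def2-SVP and at B3LYP-D3(BJ)/def2-TZVP lie 2.1 kcal/mol apart; the sum with the median, 23.1 kcal/mol, is 0.2 kcal/mol off, within the allowance. This step is itself among the 93 steps counted.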